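Groups first, read off the drawing: `C/C(c1cccnc1)=[C:3]1\[CH2:2][C:5](=O)[O:1]1>>CC(c1cccnc1)=[C:3]=[CH2:2].O=[C:5]=[O:1]`. The reactant `C/C(c1cccnc1)=[C:3]1\[CH2:2][C:5](=O)[O:1]1` is a lactone with a four-membered ring. Going round that ring from the oxygen: O1, C3, C2, C5, and back to O1. C5 is the carbonyl carbon: it bears the exocyclic oxygen of the lactone, and its other two bonds go to O1 and C2. C2 is a plain methylene with two hydrogens and no substituent, flanked by C3 and C5. C3 is the busy atom: besides O1 and C2 it has a double bond out of the ring to an unlabelled carbon. That alkene carbon bears two groups, a methyl group and a pyridine ring. The pyridine is attached through a ring carbon with a single ring carbon between it and the ring nitrogen, so the nitrogen is meta to the point of attachment. Neither group sits on a labelled atom; both stand next to C3. The right-hand side has two molecules. In `[CH2:2]=[C:3]=C(C)c1cccnc1`, C3 is the central carbon of the allene and C2 is its methylene end, with the methyl and pyridine groups on the opposite end. In `O=[C:5]=[O:1]`, C5 is the central carbon, with O1 and the former carbonyl oxygen on either side.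

The step drawn here, read from left to right, is a loss of carbon dioxide from a 4-alkylidene beta-lactone to an allene.

Now the bookkeeping. Two bonds break, both in the ring: C2-C5 and O1-C3. These are opposite edges of the ring, sharing no atom. No new bond forms between atoms that were apart in the reactant. The two remaining ring bonds survive and change: C2-C3 rises to a double bond, and C5-O1 rises to a double bond. So the four ring atoms split into two pairs: C2 and C3 go off in the allene, C5 and O1 in the carbon dioxide. C3 ends up with two double bonds, one to C2 and one to the carbon bearing the methyl and pyridine groups. C5 ends up with two double bonds as well, one to O1 and one to the former carbonyl oxygen.

At B3LYP-D3(BJ)/def2-SVP in the gas phase: electronic energies, counted from the minimum at the reactant end of the path; a bond's progress is the share made of its change in Wiberg bond order between the path's two ends.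

The barrier comes to 48.7 kcal/mol, the reaction energy to -2.6 kcal/mol.

The saddle point in numbers: C2-C5 1.78 Å (bond order 0.56) and O1-C3 2.22 Å (bond order 0.17).

At the saddle point the two breaking bonds have come 61% of their way on the mean; its class, 39 steps computed alike, has a median of 61%, with eight of ten from 60% to 63%: this step lies at that median.

These steps split at their median reaction energy, -3.5 kcal/mol: the more downhill half has its saddle points at a median of 62%, the other half at 61%: within a point of each other: in this class the two halves do not part; this step is of the less downhill half.

Beside two other classes computed alike, from the most downhill on, each with its median reaction energy and the median of how far the bonds have come at its saddle points: a hydroboration of an alkyne by a free monomeric borane, boron and hydrogen adding to one side over four centres, 75 steps: -48.8 kcal/mol, 28%; a 1,3-shift of boron from carbon to oxygen in an alpha-boryl ketone, 64 steps: -14.2 kcal/mol, 52%; this step's class, 39 steps: -3.5 kcal/mol, 61%.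

In 0 of every 100 steps of this step's class the bond that stands in C2-C5's place is further along at the saddle point than the one in O1-C3's, in 97 the other way round; in 3 the two are level or no call can be made; in this step O1-C3 is the further along.

A next step of this step's class has 2 points to allow for around the class's median: eight of ten or more of its steps keep within that.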